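Take the reactant end of the path, before any bond has started to change, and write the whole step out with its labelled atoms: `C[C:6]#[N+:8][N-:1]/[C:5](C)=[N:2]/c1ccncc1>>C[c:6]1[n:8][n:1][c:5](C)[n:2]1-c1ccncc1`.

The step drawn here, read from left to right, is a ring closure of an N-imidoyl nitrile imine to a 4H-1,2,4-triazole.

On the left stands `C[C:6]#[N+:8][N-:1]/[C:5](C)=[N:2]/c1ccncc1`, and its reacting part is a chain of five atoms, running C6, N8, N1, C5, N2. C6 is joined to N8 by a triple bond. N8 carries the formal positive charge, and its neighbour N1 carries the formal negative charge. N1 is joined to C5 by a single bond, and C5 is joined to N2 by a double bond. None of these five atoms lies in a ring at this end of the path. On the right stands `Cc1nnc(C)n1-c1ccncc1`, in which the same five atoms make up a five-membered ring and the formal charges are gone.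

One bond forms in the step: C6-N2, between the two ends of the chain, so the ring closes. No bond breaks, and every pair of atoms bonded in the reactant is still bonded in the product. The other changes lie in the bonds of the chain itself. Drawn with alternating bonds, the product has C5-N2 as a single bond, which means that this bond drops to a single bond in the step. N1-C5 rises to a double bond. C6-N8, a triple bond on the left, stands as a double bond on the right. In that drawing N2 ends up with single bonds to both of its ring neighbours, C5 and C6.

The groups at the reacting atoms stay in place throughout. C6 bears a methyl group, and C5 bears a second methyl group. N2 bears a pyridine ring, joined through the ring carbon opposite the pyridine nitrogen. N8 and N1 bear no substituent at either end of the path. In the product, then, the two methyl groups stand on the two ring carbons, on either side of the nitrogen that carries the pyridine ring.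

How far a bond has come means the share that it has made of its change in Wiberg bond order between the path's two ends; energies are electronic, at B3LYP-D3(BJ)/def2-SVP, in the gas phase, counted from the minimum at the reactant end of the path.

The barrier comes to 5.5 kcal/mol, the reaction energy to -48.5 kcal/mol.

The saddle point has C6-N2 at 2.45 Å (bond order 0.17).

11%: so far the forming bond has come at the saddle point; over 39 steps of the class, computed alike, the median is 11%, and the middle eight tenths run from 10% to 12%: this step lies at that median.

Halved at the median of their reaction energies, -50.8 kcal/mol, these steps show a median of 11% at the saddle points of the more downhill half and of 11% in the other half: within a point of each other: in this class the two halves do not part; this step is of the less downhill half.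

Over 167 classes computed alike the classes' saddle points lie at a median of 26% in the most downhill third of the classes, by their median reaction energies (-107.9 kcal/mol to -35.0 kcal/mol), of 39% in the middle third and of 51% in the third at the uphill end (-7.8 kcal/mol to +38.4 kcal/mol); this step's class, at -50.8 kcal/mol, stands in the first third; for related steps textbooks know this direction, the more downhill the earlier the saddle point, as the Hammond postulate.

Eight of ten or more of the steps of this step's class keep within one point of its median; allow for as much on a next step of the class. On the same geometries the more reliable ωB97M-V/def2-TZVP gives this step a reaction energy of -55.6 kcal/mol. At ωB97M-V/def2-TZVP the median reaction energy for this step's class would be about -59 kcal/mol in place of -50.8 kcal/mol.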